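Look with me at the structures first, everyone: `C=C/[CH:4]=[N+:6](/C)[CH2-:5].FC(F)(F)[CH:9]=[CH2:1]>>C=C[C@@H:4]1[N:6](C)[CH2:5][C@H:9](C(F)(F)F)[CH2:1]1`.

The forecaster pictured the left-hand molecule as an electron-rich donor with a high-lying orbital. It reasoned that the trifluoromethyl group on the alkene would pull electron density away and lower the acceptor level.

What are you looking at, then? The step drawn here, read from left to right, is a 1,3-dipolar cycloaddition of an azomethine ylide to an alkene. Partner A is `C=C/[CH:4]=[N+:6](\[CH2-:5])C`, which bears C4, C5 and N6, and partner B is `[CH2:1]=[CH:9]C(F)(F)F`, which bears C1 and C9.

Read the labels with care. C4 carries the vinyl group and C5 is a bare methylene end, with N6 between them and a methyl group on N6. On the other partner, C9 carries the trifluoromethyl group and C1 is the terminal methylene. Two bonds form, C4-C1 and C5-C9, and a ring of five atoms closes.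

Now, what would you say about the climb from the drawing alone? The forecaster reasoned that a donor facing an acceptor should give a low barrier. It also reasoned that the vinyl group on C4 would spread the ylide charge and temper its reactivity. The forecaster assumed that counting from the complex would add to the climb. Those two effects should keep the barrier away from the very smallest values.

And which end of the alkene would bond more readily? The forecaster reasoned that attack should go to C1 because charge arriving at C9 would be stabilised by the trifluoromethyl group. To the forecaster, C1 would also be the open end. It expected C4-C1 to be the more advanced bond and C5-C9 to trail it. It judged that the lag should stay small because C5 would be the more nucleophilic ylide end.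

What about the look of the transition state? The forecaster argued that a ring closure with a low barrier and a strong release of energy should still resemble the reactants. Long forming bonds and an early position would come with that.

Now to the calculation, with one convention first: unless something else is named, an energy here is an electronic energy at ωB97M-V/def2-TZVP on geometries from B3LYP-D3(BJ)/def2-SVP in the gas phase and a barrier is counted from the complex of the two partners. How high is the climb? The calculation gives a barrier of 1.6 kcal/mol in electronic energy above the complex of the two partners at ωB97M-V/def2-TZVP//B3LYP-D3(BJ)/def2-SVP in the gas phase. The blind forecast of 10.0 kcal/mol for the barrier in electronic energy above the complex of the two partners at ωB97M-V/def2-TZVP//B3LYP-D3(BJ)/def2-SVP in the gas phase was 8.4 kcal/mol too high.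

And the whole step? Here the computed path arrives at a reaction energy of -62.0 kcal/mol in electronic energy between the minima at the two ends of the path at ωB97M-V/def2-TZVP//B3LYP-D3(BJ)/def2-SVP in the gas phase.

What do the two partners pay in distortion? Partner A carries an electronic distortion energy of partner A of 6.1 kcal/mol at B3LYP-D3(BJ)/def2-SVP in the gas phase. Partner B carries an electronic distortion energy of partner B of 5.1 kcal/mol at B3LYP-D3(BJ)/def2-SVP in the gas phase. Against these stands an electronic interaction energy of -18.3 kcal/mol between the two distorted partners at the transition state at B3LYP-D3(BJ)/def2-SVP in the gas phase.

Let us go to the saddle point itself. You can recognise it by a single imaginary frequency of 226i cm-1. Of the stretching of the two forming bonds in the imaginary mode, C4-C1 makes up 45%; of the stretching of the two forming bonds in the imaginary mode, C5-C9 makes up 55%.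

Now take the two new bonds one at a time. The optimised structure has C4-C1 at 2.51 Å at the transition state. The forecast of 2.20 Å for C4-C1 was 0.31 Å too short. Turn to the other new bond, and the same structure has C5-C9 at 2.45 Å. The forecast of 2.35 Å for C5-C9 was 0.10 Å too short, which counts as a hit. Set side by side, C5-C9 at the transition state, 2.45 Å, is shorter than C4-C1, 2.51 Å. On these lengths, the guess that C4-C1 would be the more advanced bond did not hold.

How much distance is left to cover? The product end has C4-C1 at 1.56 Å at the product end of the path and C5-C9 at 1.56 Å.

Distance is one measure, and here is a second one: by bond order is meant the Wiberg bond order in the IAO basis, by charge the IAO charge, at B3LYP-D3(BJ)/def2-SVP. The saddle point has C4-C1 with a bond order of 0.23 at the transition state and C5-C9 with a bond order of 0.24. Inside the partners, the same structure has C4-N6 with a bond order of 1.27, C1-C9 with a bond order of 1.65 and N6-C5 with a bond order of 1.35.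

How far along is that? C4-C1 has covered 18% of the way to its product bond order, and C5-C9 has covered 20% of the way to its product bond order. The two forming bonds have made 19% of their change in bond order on average. The computed structure also comes with a synchronicity of 0.96 at the transition state. At the transition state, C5-C9 and C4-C1 are about equally far along.

As for the position of the saddle point along the path, the blind forecast that the transition state would be early holds: the saddle point is early.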